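`[Au+:1]<-1(<-[C:2]2N(C)C(C)=C(N2C)C)<-[C:3](C)#[C:4]1c1c(ccc(-c2ccc3ncc(cc3c2)-c2nc(on2)C)c1)[NH2:5]`

The organic partner is an aryl alkyne, held side-on by Au1 through C3 and C4, with a methyl group on C3 and the aryl ring on C4. An amino group, N5, sits on the ring carbon next to the one carrying C4, and further out the ring bears a quinoline with a methyl oxadiazole on it. Here is the step: `[Au+:1]<-1(<-[C:2]2N(C)C(C)=C(N2C)C)<-[C:3](C)#[C:4]1c1c(ccc(-c2ccc3ncc(cc3c2)-c2nc(on2)C)c1)[NH2:5]>>[Au:1](<-[C:2]1N(C)C(C)=C(N1C)C)[C:4]1=[C:3]([NH2+:5]c2ccc(-c3cc4cc(cnc4cc3)-c3noc(n3)C)cc12)C`

As the drawing has it, C3-N5 forms while Au1-C3 breaks. What happens here is the attack of an ortho heteroatom on an aryl alkyne bound to gold. At the start Au1 holds a tetramethyl imidazolylidene carbene. The neural network potential OrbMol v2 yielded both geometries and energies. The complex is a singly charged cation, treated without a counterion.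

The forecaster was given the drawing, the kind of step, the method and a note on the starting form, but no number. The forecaster pictured N5 reaching across the ring to the far alkyne carbon C3, with the attack falling inside the new ring, and charged the barrier for bending the alkyne and tilting the nitrogen lone pair out of conjugation with the arene, even though cationic gold activated the alkyne strongly. It counted the methyl on C3 as a help in carrying positive charge, at the price of slight crowding. The forecaster judged that the carbene, a powerful donor, made the metal a somewhat weaker acid but a firm anchor for the vinyl carbon C4, and it reasoned that the remote quinoline and oxadiazole were just a large polarisable framework with little local effect. It had gold slipping from the side-on hold toward a single bond to C4, and it put the saddle point fairly far along that slip, with the nitrogen already near C3 before the charge moved. The forecaster reasoned that with no base present, the product kept an ammonium nitrogen stripped of its aniline conjugation, and that the gas phase offered no relief, which limited the driving force. Even so, it judged that trading an alkyne pi bond for a carbon-nitrogen and a gold-carbon sigma bond was mildly downhill.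

OrbMol v2 aims to copy ωB97M-V/def2-TZVPD, and a small network taught at this level on similar steps corrected its electronic energies. Zero-point energy is left out of the electronic energies. Gas-phase electronic energy is meant, counted from the starting form. The step has to clear a 14.8 kcal/mol barrier. One starting conformer lies behind the barrier. On the barrier the forecaster said 15.0 kcal/mol, which is 0.2 kcal/mol too high. The end lies 6.3 kcal/mol below the start, and the guess for the end minus the start, -6.0 kcal/mol, came out 0.3 kcal/mol too high.

Now the atoms. C4-C3 is 1.23 Å in the starting form, 1.26 Å at the top of the barrier and 1.34 Å in the final form. Au1-C4 measures 2.09 Å at the top of the barrier, against 2.22 Å in the starting form and 2.05 Å in the final form. The angle Au1-C4-C3 moves from 75° in the starting form to 108° at the top of the barrier and to 127° in the final form. At the top of the barrier the angle C2-Au1-C4 is 173°, in the final form 179°. C3-N5 is 2.33 Å at the top of the barrier and 1.52 Å in the final form. The forecast of 2.00 Å for C3-N5 at the transition state came out 0.33 Å too short. Au1-C3 passes from 2.25 Å in the starting form to 2.75 Å at the top of the barrier and to 3.05 Å in the final form. The forecast of 2.70 Å for Au1-C3 at the saddle came out 0.05 Å too short.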